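`C[C:5](C)=[S+:1][O-:8].FC(F)(F)[C:4]#[CH:2]`

Let us start with the ring of five atoms in which the bonds change: C5, S1, O8, C4 and C2. On the board we have `C[C:5](C)=[S+:1][O-:8]`, where C5 carries two methyl groups and a double bond to S1, and S1 carries O8, with a formal plus charge on sulfur and a formal minus charge on oxygen. Beside it stands the alkyne `[CH:2]#[C:4]C(F)(F)F`, with a hydrogen on C2 and the trifluoromethyl group on C4. Two new bonds must form to close the ring: C5-C2 and O8-C4. Each end of the alkyne finds its own end of the other molecule, C2 at carbon and C4 at oxygen. In the drawing, C2-C4 drops to a double bond and C5-S1 drops to a single bond. What we end with is `C[C:5]1(C)[CH:2]=[C:4](C(F)(F)F)[O:8][S:1]1`, a five-membered ring in which C5 and its two methyl groups sit between S1 and C2, with the double bond between C2 and C4.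

Some things are open on this board. Where along the path does the transition state lie? Do C5-C2 and O8-C4 change together or one after the other? And how high is the barrier?

We fix our terms now, ahead of any energy: barriers are counted from the complex of the two partners; unless something else is named they are given in electronic energy, in the gas phase, at B3LYP-D3(BJ)/def2-SVP. When we speak of bonds, the bond orders are of Wiberg's kind, in the IAO basis.

Now we walk along the path from the reactant end. The things to look at are the two gaps that the new bonds have to span, C5 to C2 and O8 to C4, and the energy of the system there. At 4% of the stretch of the path in which the bonds change the electronic energy at B3LYP-D3(BJ)/def2-SVP in the gas phase is 9.5 kcal/mol above the complex of the two partners, with C5-C2 at 2.64 Å (bond order 0.06), O8-C4 at 2.45 Å (0.07).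

Next we look for the top of the climb on this stretch. The transition state comes at 38% of the stretch of the path in which the bonds change, and judged by how far the bond changes have come, the transition state is early.

How high is that top? For the saddle point the calculation finds a barrier of 17.5 kcal/mol in electronic energy above the complex of the two partners at B3LYP-D3(BJ)/def2-SVP in the gas phase. The same structure carries a barrier of 24.4 kcal/mol in electronic energy above the complex of the two partners at ωB97M-V/def2-TZVP//B3LYP-D3(BJ)/def2-SVP in the gas phase.

Now we turn to the two new bonds on this same stretch, and we take each in its own right. C5-C2 is half changed at 50% of the stretch of the path in which the bonds change, and O8-C4 is half changed at 55% of that stretch.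

Does anything interrupt the path between its two ends? In the calculation, the path runs in one stage.

Past the saddle point, the thing to look at is the ring itself: the same two contacts, and the energy on the product side. At 76% of the stretch of the path in which the bonds change the electronic energy at B3LYP-D3(BJ)/def2-SVP in the gas phase is 10.6 kcal/mol below the complex of the two partners, with C5-C2 at 1.84 Å (bond order 0.83), O8-C4 at 1.67 Å (0.82).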